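`[CH3:7][OH:6].CC(=O)OC[C:1](C(F)F)=[O:3]`

The carbonyl carbon C1 of the ketone `CC(=O)OC[C:1](=[O:3])C(F)F` stands between two carbon groups: a difluoromethyl group, whose carbon bears two fluorines and one hydrogen, and a methylene group, whose oxygen links it to an acetyl group as an acetate ester. C1 bears no hydrogen, and O3 is its carbonyl oxygen. The other molecule is methanol `[CH3:7][OH:6]`: C7 bears three hydrogens, H7 among them, and O6 bears H6. With its labels, the reaction is `[CH3:7][OH:6].CC(=O)OC[C:1](C(F)F)=[O:3]>>[CH2:7]=[O:6].CC(=O)OC[C@@H:1](C(F)F)[OH:3]`. As drawn, from left to right, this step is an uncatalysed transfer of two hydrogens from an alcohol to a carbonyl group. The two hydrogens that leave methanol sit on neighbouring atoms, H7 on C7 and H6 on O6, and the two atoms that receive them, C1 and O3, are neighbours as well. H7 passes from carbon to carbon: the H7-C7 bond breaks and the new H7-C1 bond forms. H6 passes from oxygen to oxygen: the O6-H6 bond breaks and the new H6-O3 bond forms. The C7-O6 bond rises to a double bond, and the C1-O3 bond drops to a single bond. The acetate ester and both carbon-fluorine bonds stand unchanged on the two sides of the arrow. Methanol becomes formaldehyde `[CH2:7]=[O:6]`, in which C7 bears two hydrogens and O6 bears none. The ketone becomes the secondary alcohol `CC(=O)OC[C@H:1]([OH:3])C(F)F`, in which C1 now bears the former H7 and a hydroxyl group made of O3 and the former H6. The four groups on C1 differ, and the drawing gives C1 one configuration. Both barriers are electronic energies in the gas phase, counted from the separated molecules, on geometries from B3LYP-D3(BJ)/def2-SVP. The barrier of this step: 17.3 kcal/mol at B3LYP-D3(BJ)/def2-SVP; 27.9 kcal/mol at ωB97M-V/def2-TZVP; the move, +10.6 kcal/mol. For that change the class's median is +9.2 kcal/mol over 123 steps computed alike; eight of ten lie between +8.6 kcal/mol and +10.0 kcal/mol; this step lies over the upper end of that span. The barrier at B3LYP-D3(BJ)/def2-SVP with the class's median added came within 0.8 kcal/mol of the barrier at ωB97M-V/def2-TZVP in eight of ten or more of these steps: allow for as much on a next step of the class. This step's own sum, 26.5 kcal/mol, misses its barrier at ωB97M-V/def2-TZVP by 1.4 kcal/mol: more than the allowance; taken as it is, the barrier at B3LYP-D3(BJ)/def2-SVP misses that at ωB97M-V/def2-TZVP by 10.6 kcal/mol; this step is itself among the 123 steps counted.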